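Which bonds must change to take `CC(C)(C)[C:7](=O)[O:3]/[CH:5]=[CH:8]\[CH:4]=[N:2]\C>>CC(C)(C)[C:7](=O)[N:2](C)/[CH:4]=[CH:8]\[CH:5]=[O:3]` from its left side to its right side, and what stands on each side as drawn?

N2-C7 has to be made and O3-C7 has to be broken. The left side is `C/N=C/C=C\OC(=O)C(C)(C)C`, one open-chain molecule holding an ester and an imine; the right side is `CN(/C=C\C=O)C(=O)C(C)(C)C`, one open-chain molecule holding an amide and an aldehyde. The step drawn here, read from left to right, is a 1,5-shift of an acyl group from oxygen to nitrogen.

C7 is the carbonyl carbon of the acyl group and carries a tert-butyl group besides its carbonyl oxygen; its third partner is O3 on the left and N2 on the right. N2 is the imine nitrogen on the left, with a methyl group, and the amide nitrogen on the right. O3 starts as the single-bonded ester oxygen on C5 and ends as the aldehyde oxygen: C5-O3 rises to a double bond. C8-C5 drops to a single bond, and C4-C8 rises to a double bond. N2-C4 drops to a single bond, which leaves N2 with three single bonds, to its methyl carbon, to C4 and to C7. As drawn, O3 and C4 stand cis across C8-C5 in the reactant, while the methyl group and C8 stand trans across N2-C4. In the product, N2 and C5 stand cis across C4-C8.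

For both reaction energies the reactant side's energy is taken off the product side's: a difference between the reactant and the product, each at its lowest located minimum; the class is one in which one molecule becomes another; a single level serves throughout, B3LYP-D3(BJ)/def2-SVP in the gas phase, for geometries and harmonic frequencies too. In electronic energy the reaction energy is -4.4 kcal/mol, with zero-point energy -3.5 kcal/mol: this step's correction comes to +0.9 kcal/mol. Every vibration keeps some energy even at absolute zero, its zero-point energy; no molecule is gained or lost here, so the correction reflects stiffer or softer vibrations, not more or fewer of them. Over 14,077 computed steps of every class in which one molecule becomes another (up to 26 non-hydrogen atoms), the corrections have their median at 0.0 kcal/mol; -0.9 kcal/mol to +1.8 kcal/mol holds four in five; for a step whose class is not counted, that gives: the electronic reaction energy as it stands, margin 1.8 kcal/mol. In this one class 156 steps are counted: median correction +0.8 kcal/mol, four fifths of them between +0.3 kcal/mol and +1.3 kcal/mol; this step lies inside that range. The reaction energy with zero-point energy of a further step of this class is estimated by its electronic reaction energy plus 0.8 kcal/mol, the margin being 0.5 kcal/mol, as far as that range reaches from the median; what the margin covers is the correction's spread, not the error of a reaction energy. This step by the coarser rule: -4.4 kcal/mol unchanged, against -3.5 kcal/mol from the calculation, a gap of 0.9 kcal/mol, inside that rule's margin of 1.8 kcal/mol. With the class's median instead, -4.4 kcal/mol plus 0.8 kcal/mol makes -3.6 kcal/mol, 0.1 kcal/mol away from the computed -3.5 kcal/mol, inside the class's margin of 0.5 kcal/mol; of the two the class's rule lands nearer.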